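`CO[C:6]1=[N:1][C@H:7](Br)[CH2:4]1`

A methoxy group sits on C6, bonded through its oxygen atom, and a bromine atom sits on C7. C6 and C7 are the two carbon atoms bonded to N1. C7 also carries one hydrogen atom and is a stereocentre as drawn. C4 is a methylene carbon with two hydrogen atoms, and it links C6 to C7. C6 carries no hydrogen atom, and N1 carries no group at all. The reactant `CO[C:6]1=[N:1][C@H:7](Br)[CH2:4]1` is a four-membered ring of three carbon atoms and one nitrogen atom. Its one double bond joins C6 to N1, so the ring is an unsaturated one with the methoxy group on a carbon of that double bond. The bromine atom stands on the ring carbon across the ring from C6. The whole change is `CO[C:6]1=[N:1][C@H:7](Br)[CH2:4]1>>CO[C:6](/[N:1]=[CH:7]/Br)=[CH2:4]`. In this step C4-C7 breaks, so the ring opens; C4-C6 rises to a double bond, N1-C7 rises to a double bond, and C6-N1 drops to a single bond. No atom joins or leaves, and the product is an isomer of the reactant. The product `[CH2:4]=[C:6](/[N:1]=[CH:7]/Br)OC` is an open chain with the sequence C4, C6, N1, C7 and two double bonds. C4 is now its methylene end, still with both hydrogen atoms. The methoxy group stays on C6, which is bonded to C4 and N1. N1 stands inside the chain as an imine nitrogen. The bromine atom and the hydrogen atom stay on C7, now the other end of the chain, and the stereocentre of the reactant is gone.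

41 reactions that we have computed ourselves make up a card of this reaction's class: each, as drawn, a four-electron ring opening of a 1-azetine, each with a path that joins its two ends; all of them start from a 2-methoxy-1-azetine with a group at position 4. The level is ωB97M-V/def2-TZVP//B3LYP-D3(BJ)/def2-SVP in the gas phase, the energies are electronic, and a barrier counts from the minimum at the reactant end of the path. Eight of ten barriers of the card lie between 27.7 kcal/mol and 38.9 kcal/mol; the median is 34.8 kcal/mol. The card's test on itself: each member is left out in turn and given the median of the others; the mean absolute error is 2.9 kcal/mol, and 54% of the estimates lie within two kcal/mol. Left out in its turn, this reaction is given 34.8 kcal/mol. Calculated, the barrier is 37.4 kcal/mol. This barrier lies inside the span in which eight of ten of the card's barriers lie. The estimate missed by 2.6 kcal/mol, too low; that is about as large as the card's mean error of 2.9 kcal/mol. At the saddle point, C4-C7: between 2.12 Å and 2.17 Å in eight of ten of the card's reactions, 2.16 Å by the card's estimate, 2.15 Å in the calculation. By how far its bonds have changed, this is a central transition state.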